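`CC(C)(C)[C:11]1=[CH:2][C@:4]2(Cl)[C:5](=O)[O:7][C@H:9]1[CH:3]=[CH:8]2>>O=[C:5]=[O:7].CC(C)(C)[c:11]1[cH:9][cH:3][cH:8][c:4](Cl)[cH:2]1`

`CS[C:11]1=[CH:2][C@:4]2(Cl)[C:5](=O)[O:7][C@H:9]1[CH:3]=[CH:8]2>>O=[C:5]=[O:7].CS[c:11]1[cH:9][cH:3][cH:8][c:4](Cl)[cH:2]1`

Each of the two reactions drawn here, read from left to right, is a retro-Diels-Alder loss of carbon dioxide from the bicyclic adduct of a 2-pyrone and an alkyne.

One swap separates the two structures: the group on C11 is tert-butyl in the tert-butyl member and methylthio, joined through its sulfur, in the methylthio member. Everything else is identical. Each reactant is a bicycle with bridgeheads C4 and C9, linked by three bridges of two atoms each: C2 and C11 with a double bond between them, C8 and C3 with a double bond between them, and C5 and O7, where C5 also carries a carbonyl oxygen. C4 bears chlorine and C9 bears hydrogen. The bond changes are the same in both reactions: C4-C5 breaks, C9-O7 breaks, and no new bond forms between atoms that were apart. C11 is at neither end of a breaking bond. It is bonded directly to C9, which puts the changed group next to a reacting atom. C5 and O7 leave with the carbonyl oxygen as carbon dioxide, and O7-C5 rises to a double bond. The atoms C2, C4, C8, C3, C9 and C11 remain as a benzene ring, with chlorine on C4, the changed group on C11, and C2 between those two positions.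

Every barrier below is an electronic energy at B3LYP-D3(BJ)/def2-SVP; a barrier means, for both members, the height above the reactant at its lowest located minimum; two barriers that lie 1.0 kcal/mol or less apart count as too close to call; no structure is optimised anew in the solvent model: the geometries are the gas-phase ones.

In the gas phase, the tert-butyl member has a barrier of 14.6 kcal/mol and the methylthio member one of 16.1 kcal/mol: the two lie 1.5 kcal/mol apart, and the tert-butyl member has the lower barrier.

The tert-butyl member's barrier stands at 13.9 kcal/mol and the methylthio member's at 15.4 kcal/mol in a conductor-like polarizable continuum model of acetonitrile: the two lie 1.5 kcal/mol apart, and the tert-butyl member has the lower barrier.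

The change from the gas phase to the conductor-like model of acetonitrile moves the tert-butyl member's barrier by -0.7 kcal/mol and the methylthio member's by -0.7 kcal/mol: taken as the methylthio member's barrier less the tert-butyl member's, the gap is +1.5 kcal/mol before the change and after, the same to the tenth.

With 329 pairs of 247 reactions of this class counted, by size, the median move is 1.0 kcal/mol for a barrier and 0.4 kcal/mol for a gap, and eight gaps of ten move by 0.7 kcal/mol or less; the order that is called in the gas phase, in 129 pairs, stands in the conductor-like model of acetonitrile in 109, is turned round in none and is too close to call in 20; the class's count takes in this pair too.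

Where a further pair of the class comes in, the gap in the gas phase carries over to the conductor-like model of acetonitrile as it is, within 0.7 kcal/mol in eight cases of ten; the barriers themselves move at least twice as far: 1.0 kcal/mol in the median against 0.4 kcal/mol; these numbers are on the change of medium alone, not on how true the continuum model is.

Here the gap moves by 0.0 kcal/mol, which is within the allowance of 0.7 kcal/mol; the tert-butyl member has the lower barrier in the gas phase and in the conductor-like model of acetonitrile alike: the order holds.

How often such an estimate holds was counted on some computed cases of the class; for further cases it may hold less often.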